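The question: which quantities change from member to member along with the barrier when a chlorinated five-membered ring loses carbon monoxide and one group on that ring is varied?

Take the 4-fluorophenyl member, `[O:5]=[C:9]1[O:1][C:6](c2ccc(F)cc2)=[C:10](Cl)[C:7]1=[O:8]`. The ring holds O1, C6, C10, C7 and C9. O1 joins C9 to C6, C9 carries O5 as a carbonyl oxygen, C7 carries O8 in the same way, C10 carries a chlorine, and C6 carries the group that varies. The reaction has one form in all six members, here `Fc1ccc([C:6]2=[C:10](Cl)[C:7](=[O:8])[C:9](=[O:5])[O:1]2)cc1>>[O+:5]#[C-:9].Fc1ccc([C:6](=[O:1])[C:10](Cl)=[C:7]=[O:8])cc1`. O1-C9 breaks and C9-C7 breaks, and C9 leaves with O5 as carbon monoxide, in which C9-O5 rises to a triple bond. What stays behind is an open chain. In it, O1-C6 rises to a double bond, C10-C6 drops to a single bond and C7-C10 rises to a double bond. C7 then stands between C10 and O8, with a double bond to each, and the chlorine stays on C10.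

The members differ only in what C6 carries. C6 is itself a reacting atom, and C9, the atom that leaves, is joined to it through O1. As drawn, the members fall into three groups. In `[O:5]=[C:9]1[O:1][C:6](c2ccc(Cl)cc2)=[C:10](Cl)[C:7]1=[O:8]` and `[O:5]=[C:9]1[O:1][C:6](c2cc(F)cc(F)c2)=[C:10](Cl)[C:7]1=[O:8]`, as in the 4-fluorophenyl member, a phenyl ring is bonded to C6 through one of its carbons, and the halogens stand on that phenyl ring. In `C[Si](C)(C)[C:6]1=[C:10](Cl)[C:7](=[O:8])[C:9](=[O:5])[O:1]1`, C6 carries a silicon atom with three methyl groups. In `[O:5]=[C:9]1[O:1][C:6](Cl)=[C:10](Cl)[C:7]1=[O:8]` and `[O:5]=[C:9]1[O:1][C:6](F)=[C:10](Cl)[C:7]1=[O:8]`, the halogen is bonded directly to C6, and it stays there in the open chain, as `[O:8]=[C:7]=[C:10](Cl)[C:6](=[O:1])Cl` and `[O:8]=[C:7]=[C:10](Cl)[C:6](=[O:1])F` show. The atom bonded to C6 is carbon in three members, silicon in one and a halogen in two.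

How high are the barriers in these groups? For the energies, barriers are counted from the reactant at its lowest located minimum; unless something else is named they are given in electronic energy, in the gas phase, at ωB97M-V/def2-TZVP//B3LYP-D3(BJ)/def2-SVP. For the two members with one halogen on the phenyl ring, the barrier in electronic energy above the reactant at its lowest located minimum at ωB97M-V/def2-TZVP//B3LYP-D3(BJ)/def2-SVP in the gas phase for the 4-fluorophenyl member, 33.0 kcal/mol, and that for the 4-chlorophenyl member, 32.9 kcal/mol, are about the same. The trimethylsilyl group on C6 comes with a barrier for the trimethylsilyl member of 33.9 kcal/mol in electronic energy above the reactant at its lowest located minimum at ωB97M-V/def2-TZVP//B3LYP-D3(BJ)/def2-SVP in the gas phase. Setting the phenyl ring with two fluorines beside a chlorine directly on C6, the barrier in electronic energy above the reactant at its lowest located minimum at ωB97M-V/def2-TZVP//B3LYP-D3(BJ)/def2-SVP in the gas phase for the chloro member, 22.4 kcal/mol, is lower than that for the 3,5-difluorophenyl member, 32.3 kcal/mol. With fluorine directly on C6, the lowest barrier in electronic energy above the reactant at its lowest located minimum at ωB97M-V/def2-TZVP//B3LYP-D3(BJ)/def2-SVP in the gas phase in the series is 16.4 kcal/mol, for the fluoro member. Across the six members the calculation finds a range of 17.5 kcal/mol between the lowest and the highest value of the barrier in electronic energy above the reactant at its lowest located minimum at ωB97M-V/def2-TZVP//B3LYP-D3(BJ)/def2-SVP in the gas phase in the series.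

Now the energy of the whole reaction, from the ring to the open chain and carbon monoxide as separate molecules. The six members stand in rising order of the reaction energy in electronic energy between the separate, relaxed molecules of the two sides at ωB97M-V/def2-TZVP//B3LYP-D3(BJ)/def2-SVP in the gas phase: the fluoro member, 2.3 kcal/mol; the chloro member, 6.9 kcal/mol; the 3,5-difluorophenyl member, 19.7 kcal/mol, and the 4-chlorophenyl member, 20.4 kcal/mol, and the 4-fluorophenyl member, 20.5 kcal/mol, about the same; the trimethylsilyl member, 22.8 kcal/mol. Does the reaction energy go along with the barrier here?

Among the six members, in every pair that differs in both, the lower barrier in electronic energy above the reactant at its lowest located minimum at ωB97M-V/def2-TZVP//B3LYP-D3(BJ)/def2-SVP in the gas phase goes with the lower reaction energy between the separate, relaxed molecules of the two sides.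

Next comes a length, that of C9-C7 at the transition state. For the members with a phenyl ring, the optimised structures have C9-C7 measuring 2.15 Å at the transition state of the 4-fluorophenyl member, C9-C7 measuring 2.15 Å at the transition state of the 4-chlorophenyl member and C9-C7 measuring 2.14 Å at the transition state of the 3,5-difluorophenyl member. The other three have C9-C7 measuring 2.20 Å at the transition state of the trimethylsilyl member, C9-C7 measuring 1.99 Å at the transition state of the chloro member and C9-C7 measuring 1.96 Å at the transition state of the fluoro member. Does the barrier go along with the C9-C7 distance at the transition state?

Among the six members, in every pair that differs in both, the lower barrier in electronic energy above the reactant at its lowest located minimum at ωB97M-V/def2-TZVP//B3LYP-D3(BJ)/def2-SVP in the gas phase goes with the shorter C9-C7 distance at the transition state; in one further pair the barrier differs though that distance does not.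

The charge on C9 comes next, and the bond orders are of Wiberg's kind, in the IAO basis and the charges are IAO charges, at B3LYP-D3(BJ)/def2-SVP. The members with a phenyl ring carry a charge of 0.26 e on C9 at the transition state of the 4-fluorophenyl member, a charge of 0.26 e on C9 at the transition state of the 4-chlorophenyl member and a charge of 0.26 e on C9 at the transition state of the 3,5-difluorophenyl member. The other three carry a charge of 0.24 e on C9 at the transition state of the trimethylsilyl member, a charge of 0.32 e on C9 at the transition state of the chloro member and a charge of 0.33 e on C9 at the transition state of the fluoro member. Does the barrier go along with the charge on C9 at the transition state?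

Among the six members, in every pair that differs in both, the lower barrier in electronic energy above the reactant at its lowest located minimum at ωB97M-V/def2-TZVP//B3LYP-D3(BJ)/def2-SVP in the gas phase goes with the more positive charge on C9 at the transition state; in two further pairs the barrier differs though that charge does not.

How far have the two breaking bonds come? The transition state is late in all six members. On average the two breaking bonds stand at 68% of their change in bond order at the transition state of the chloro member, and on average the two breaking bonds stand at 67% of their change in bond order at the transition state of the fluoro member. On average the two breaking bonds stand at 74% of their change in bond order at the transition state of the 4-fluorophenyl member, and on average the two breaking bonds stand at 75% of their change in bond order at the transition state of the trimethylsilyl member. Which of the two breaking bonds has come further in the chloro and the 4-fluorophenyl members? O1-C9 is further along than C9-C7 at the transition state of the chloro member, and at the transition state of the 4-fluorophenyl member, O1-C9 is further along than C9-C7. And how evenly do the two breaking bonds change from member to member? The members stand in rising order of the synchronicity at the transition state: the fluoro member, 0.75, and the chloro member, 0.78, about the same; the 3,5-difluorophenyl member, 0.89, and the 4-chlorophenyl member, 0.89, and the 4-fluorophenyl member, 0.89, and the trimethylsilyl member, 0.92, about the same.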